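Three bonds form and two break in `C[C:3](CO)=[CH2:8].Fc1c(F)c(F)c([C:10](=[O:5])[O:2][OH:9])c(F)c1F>>C[C@:3]1(CO)[CH2:8][O:9]1.Fc1c(F)c(F)c([C:10]([OH:5])=[O:2])c(F)c1F`. The new bonds are C8-O9, C3-O9 and H9-O5; the bonds lost are O9-H9 and O9-O2. C8-C3 drops to a single bond, O2-C10 rises to a double bond, and C10-O5 drops to a single bond. All of these changes belong to the same step. In the alkene `[CH2:8]=[C:3](C)CO`, C3 carries a methyl group and a hydroxymethyl group, and C8 is the methylene end. In the peroxy acid `[O:5]=[C:10]([O:2][OH:9])c1c(F)c(F)c(F)c(F)c1F`, C10 bears the pentafluorophenyl ring, a double bond to O5 and a single bond to O2; the chain runs on from O2 to O9, which carries H9. O9 is the atom that travels. The epoxide `C[C@:3]1(CO)[CH2:8][O:9]1` holds a three-membered ring of C3, C8 and O9, and O9 reaches that ring only by giving up both of its bonds in the peroxy acid. H9 needs a new partner, and in `[O:2]=[C:10]([OH:5])c1c(F)c(F)c(F)c(F)c1F` it stands on O5. O2 is left bonded to C10 alone, so the carbonyl group of the acid now lies on O2 and O5 is the hydroxyl oxygen: the two oxygens trade roles. C3 ends with four different groups, namely methyl, hydroxymethyl, C8 and O9, and the epoxide is drawn with one configuration there. The hydroxymethyl group and the pentafluorophenyl ring keep all their bonds. How high is the saddle point of this oxygen transfer?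

No structure was relaxed in a solvent: each number there rests on single points at the gas-phase geometries and is set against the gas phase; energies are electronic, at B3LYP-D3(BJ)/def2-SVP, the barrier counted from the complex of the two partners; 0.5 kcal/mol or less counts as about the same. In the calculation, the transfer of O9 onto C3 and C8 has a barrier of 14.8 kcal/mol in the gas phase. In the conductor-like model acetonitrile lowers the barrier by 2.2 kcal/mol and toluene lowers it by 1.2 kcal/mol. In SMD acetonitrile lowers the barrier by 2.0 kcal/mol and toluene lowers it by 1.3 kcal/mol. Which of the two continuum models is used, the conductor-like one or SMD, moves the barrier by no more than 0.5 kcal/mol for either solvent. The charges are IAO charges. The named atoms are the alkene carbons C3 and C8, the peroxide oxygens O9 and O2, the travelling hydrogen H9, the carbonyl carbon C10 and its oxygen O5; at them C8-O9, C3-O9 and H9-O5 form, O9-H9 and O9-O2 break, C8-C3 and C10-O5 drop to single bonds, and O2-C10 rises to a double bond. At the transition state the named atoms bear 0.26 e more charge, signs aside, than at the reactant end of the path. In every 100 steps computed alike whose named atoms bear over 0.10 e more charge, signs aside, at the transition state, acetonitrile in the conductor-like model lowers the barrier in 62, raises it in 17 and leaves it about the same in 21: this step belongs to the 62 with the lower barrier; in SMD acetonitrile lowers this step's barrier.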